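The bonds to be made in `[N-:5]=[N+:1]=[O:4].C[C:9]#[C:7]c1ccc(F)cc1>>C[c:9]1[n:5][n:1][o:4][c:7]1-c1ccc(F)cc1` are O4-C7 and N5-C9. As drawn, from left to right, this step is a 1,3-dipolar cycloaddition of nitrous oxide to an alkyne. Nitrous oxide is a chain of three atoms with N1 at its centre: N5 at one end carries the formal negative charge, N1 carries the formal positive charge, and O4 stands at the other end, double-bonded to N1. The alkyne is an internal one, with C7 and C9 sharing the triple bond. C9 carries a methyl group, and C7 carries a phenyl ring with fluorine para to the point of attachment. Neither alkyne carbon bears a hydrogen. O4-C7 joins the oxygen end of the chain to the aryl-bearing carbon, and N5-C9 joins the nitrogen end to the methyl-bearing carbon. In the product, drawn with alternating bonds, the three atoms of the chain and the two alkyne carbons make up a ring of five atoms. There, O4-N1 drops to a single bond, C7-C9 drops to a double bond, and no formal charge remains. The barriers told here are electronic energies, all at B3LYP-D3(BJ)/def2-SVP; every structure stays as optimised in the gas phase; a solvent model changes the energy alone; each barrier stands above the separated molecules. This step's barrier stands at 24.6 kcal/mol in the gas phase and at 26.3 kcal/mol in a conductor-like polarizable continuum model of acetonitrile, a shift of +1.7 kcal/mol with the change of medium. In the class as counted, 99 steps, the shifts centre on a median of +1.7 kcal/mol, with eight of ten inside +1.3 kcal/mol to +2.3 kcal/mol; this step belongs to those counted and lies within that span. For a further step that belongs to this class, the class's rule gives that step's barrier in the conductor-like model of acetonitrile as the one in the gas phase plus 1.7 kcal/mol; the margin that goes with the estimate is 0.6 kcal/mol, the span's greatest distance from the median; the margin tells how well the one medium's barrier can stand in for the other's, nothing on the continuum model's accuracy. Put to this step, the rule gives 24.6 kcal/mol plus 1.7 kcal/mol, or 26.3 kcal/mol: to the tenth the barrier computed in the conductor-like model of acetonitrile; the barrier in the gas phase, left as it is, lies 1.7 kcal/mol from the value computed in the conductor-like model of acetonitrile.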